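`C[NH:2][C:8](=O)C[CH:12](N)[CH:7]=O>>N[CH:12]1C[C:8]1=O.C[NH:2][CH:7]=O` is the first reaction, and `C[CH:3](O)[CH:1](N)[NH:11][CH3:4]>>N[CH-:1][NH+:11]=[CH2:4].C[CH2:3]O` is the second reaction. In both drawings the reacting heavy atoms carry labels.

The reactant of the first reaction is an open carbon chain with a functional group at each end. At one end stands an amide group: the carbonyl carbon C8 holds an oxygen and the nitrogen N2, and N2 bears a methyl group and a hydrogen. At the other end stands an aldehyde group with the carbonyl carbon C7. C12 is bonded to C7 and bears an amino group and a hydrogen, and an unlabelled methylene group links C12 to C8. Along the chain the atoms run N2, C8, the methylene carbon, C12, C7. Two bonds form in this step and two break. C12-C8 forms, and it closes a ring with the methylene carbon between them. N2-C7 forms, and it gives the nitrogen a new carbonyl partner. C12-C7 breaks, which takes the aldehyde carbon off the chain. N2-C8 breaks, which takes the amide nitrogen off its old carbonyl carbon. N2 trades C8 for C7, and C12 trades C7 for C8. What stands at the end is a three-membered ring ketone with the amino group on C12, and beside it a formamide in which C7 is the carbonyl carbon and N2 still bears its methyl group. The aldehyde group and the open chain are gone, and an amide group is there on each side of the arrow, on C8 at the start and on C7 at the end. The hydrogens sit on the methyl group, on N2, on the methylene group, on C12, on the amino group and on C7, and each stays on its atom throughout. The four changing bonds run around a closed path, and at the transition state the reacting atoms N2, C8, C12 and C7 form a ring of four atoms. Each barrier is counted from the minimum at the reactant end of the path; all stand at ωB97M-V/def2-TZVP on geometries from B3LYP-D3(BJ)/def2-SVP in the gas phase. Zero-point and thermal terms come from a frequency calculation at B3LYP-D3(BJ)/def2-SVP, at 298.15 K. From electronic energy to free energy, the first reaction's barrier in kcal/mol reads 75.3 (electronic energy), 74.0 (zero-point energy added), 73.2 (enthalpy), 75.9 (free energy, harmonic, 1 atm), 75.4 (free energy, low modes after Grimme, 1 M).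

The reactant of the second reaction is built around C1, a carbon that bears a hydrogen, an amino group, the secondary amine nitrogen N11 and C3. C3 is a secondary alcohol carbon: it bears a hydroxyl group, a methyl group and a hydrogen. N11 bears a hydrogen and the methyl carbon C4, and H4 is one of the hydrogens of that methyl group. The named atoms run C3, C1, N11, C4, with H4 at the end of the run. One bond forms in this step and two break. C1-C3 breaks, which parts the alcohol carbon from the central carbon. C4-H4 breaks, which takes a hydrogen off the methyl group on nitrogen. C3-H4 forms, and it puts that hydrogen on the alcohol carbon. What stands at the end is ethanol, with C3 as the carbon that bears the hydroxyl group, and beside it a fragment with formal charges. In that fragment N11 carries a formal positive charge, a hydrogen and a double bond to the methylene end at C4, and C1 carries a formal negative charge, a hydrogen and the amino group. The methyl group on nitrogen has become a methylene end, and the charge pair is new. The second reaction's barrier in kcal/mol: electronic energy 77.4; with zero-point energy 72.5; enthalpy 72.6; free energy (harmonic, 1 atm) 72.3; free energy (low modes after Grimme, 1 M) 72.3. A move of the standard state from 1 atm to 1 M changes neither free-energy barrier: one species goes in and one saddle point comes out in each reaction. The low modes' treatment after Grimme moves the first reaction's barrier by -0.5 and the second's by 0.0 kcal/mol in the last step, apart from the standard state.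

Both drawings start from an open chain with nitrogen and oxygen in it, and both break a carbon-carbon bond at a carbon that bears an amino group. The first drawing holds carbonyl groups at the start and a ketone and a formamide at the end, all uncharged; the second holds a hydroxyl group at the start and ends with formal charges in one fragment. In the first reaction the bonds that form join heavy atoms and one of them closes a ring; in the second reaction the bond that forms joins carbon to hydrogen, and everything at the end is open-chain. Across these two chains and their fragments, one or more of the bonds that form or break in the second reaction end at a hydrogen atom, in the first reaction none does; both start from one molecule and end as more than one; the two are paired because their electronic barriers lie within 5.0 kcal/mol, their heavy atoms within three, they share no molecule and are not of one class. The second reaction's barrier is the higher by 2.1 kcal/mol in electronic energy and the lower by 3.1 kcal/mol in free energy (low modes after Grimme, 1 M): the two have changed places. Zero-point energy changes the first reaction's barrier less the second's by +3.6, the step to enthalpy by -0.9, the step to free energy by +3.0 and the last step by -0.5 kcal/mol; a plus raises the first reaction's barrier against the second's. No other step moves the gap as far as zero-point energy does; that step leads in 81 of every 100 pairs of this kind (a hydrogen at the changing bonds in one reaction alone; both from one molecule to more than one) chosen as this one is, computed alike, in which one step leads at all; the parts of zero-point energy and of the step to enthalpy have opposite signs. With zero-point energy the second reaction's barrier changes by -4.9 and the first reaction's by -1.3 kcal/mol: the lower step is the second reaction's. C4-H4 sits in the methyl group on N11, at the end of the labelled run of atoms in the reactant as drawn. Before anything changes the first reaction has ten bonds to hydrogen as drawn, the second twelve. The first reaction has ten modes above 2,500 cm-1 in the reactant and ten at the saddle point; the second has twelve and eleven; in both the first count equals the number of bonds to hydrogen atoms; the second reaction has one such mode fewer at its saddle point and one bond to hydrogen that breaks, C4-H4; the first reaction has none fewer and none that breaks. The modes above 2,500 cm-1 move the first reaction's barrier by +0.3 and the second's by -3.9 kcal/mol: the second reaction's part is the lower; all other modes together move the first's by -1.6 and the second's by -1.0 kcal/mol. In this pair, as in 82 of 100 of its kind, the lower zero-point step is that of the reaction with a hydrogen among the atoms whose bonds form or break; here every pair of the kind is counted, whichever step leads, and only the two zero-point steps are compared. In the second reaction one stretch of a bond to hydrogen, a mode above 2,500 cm-1, is there in the reactant and not at the saddle point: that of the bond that breaks; its zero-point energy comes off the barrier; the modes above 2,500 cm-1 put 4.2 kcal/mol between the two zero-point steps, and all other modes together close 0.6 kcal/mol of that gap again.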